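The forecaster's first thought on seeing this step concerned the ends of the two molecules that come together, and I ask you to start from the same drawing: `COC(=O)[N-:1]/[N+:6](C)=[N:3]/C.c1cc([C:5]#[CH:4])co1>>COC(=O)[N:1]1[N:6](C)[N:3](C)[C:5](c2ccoc2)=[CH:4]1`.

The step drawn here, read from left to right, is a 1,3-dipolar cycloaddition of an azimine to an alkyne.

Partner A is `C/[N:3]=[N+:6](\C)[N-:1]C(=O)OC`, which bears N1, N3 and N6, and partner B is `[CH:4]#[C:5]c1ccoc1`, which bears C4 and C5.

What do you see on partner A? N1 carries the negative charge and the ester group, N6 in the middle carries the positive charge and a methyl group, and N3 at the other end carries a methyl group. And on partner B? C5 bears the furyl ring and C4 bears the hydrogen, with a triple bond joining them. Two bonds form, N1-C4 and N3-C5, and a ring of five atoms closes with N6 inside it.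

Where did that first thought lead? The forecaster reasoned that N1 would stay the more nucleophilic end of partner A, even with the ester group on it. It reasoned that C4, the terminal carbon with only its hydrogen, would be the easier end to approach. The forecaster thought the furyl ring on C5 would keep N3 farther away. The forecaster concluded that N1-C4 should be the shorter of the forming bonds at the transition state and N3-C5 the longer.

And the energy? The forecaster reasoned that two pi bonds would become two sigma bonds, so it expected a strongly exothermic step. It reasoned that this would place the transition state early, with long forming bonds. For the barrier the forecaster reasoned from the type of dipole and from an alkyne that it judged conjugated but unactivated, and it guessed a single figure.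

That is as far as the structures alone can take you. Now open the calculation. The level is ωB97X-D/def2-TZVP//B3LYP-D3(BJ)/def2-SVP in the gas phase and the energies are given in electronic energy, unless something else is named; a barrier is counted from the separated molecules. The path has a single stage.

Start with the geometry: how close have the atoms come at the saddle point? For the bond to the hydrogen-bearing carbon, the optimised structure has an N1-C4 distance of 2.07 Å at the transition state. The forecast of 2.15 Å for N1-C4 came out 0.08 Å too long, which counts as a hit. And across the ring, at the carbon with the furyl group? There the computed geometry has an N3-C5 distance of 2.27 Å. The forecast of 2.40 Å for N3-C5 came out 0.13 Å too long, which counts as a hit. Where do these two bonds end up? The closed ring has an N1-C4 distance of 1.42 Å at the product end of the path and an N3-C5 distance of 1.42 Å.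

Next, look at the frontier orbitals of the separate molecules. Partner A brings the HOMO of partner A at -6.4 eV at B3LYP-D3(BJ)/def2-SVP and the LUMO of partner A at -1.7 eV at B3LYP-D3(BJ)/def2-SVP. Partner B brings the HOMO of partner B at -6.4 eV at B3LYP-D3(BJ)/def2-SVP and the LUMO of partner B at -0.5 eV at B3LYP-D3(BJ)/def2-SVP. The gap from the HOMO of partner A to the LUMO of partner B at B3LYP-D3(BJ)/def2-SVP, 5.8 eV, is larger than the gap from the HOMO of partner B to the LUMO of partner A at B3LYP-D3(BJ)/def2-SVP, 4.7 eV.

Now the energies. Across the whole step, the calculation has a reaction energy of -63.1 kcal/mol in electronic energy between the separate, relaxed molecules of the two sides at ωB97X-D/def2-TZVP//B3LYP-D3(BJ)/def2-SVP in the gas phase. And how high is the climb to the saddle point? The computed answer is a barrier in electronic energy above the separated molecules at ωB97X-D/def2-TZVP//B3LYP-D3(BJ)/def2-SVP in the gas phase that comes to 14.0 kcal/mol. The blind forecast of 15.0 kcal/mol for the barrier in electronic energy above the separated molecules at ωB97X-D/def2-TZVP//B3LYP-D3(BJ)/def2-SVP in the gas phase came out 1.0 kcal/mol too high, which counts as a hit.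

What remains is the electronic picture of the saddle point. The bond orders are of Wiberg's kind, in the IAO basis and the charges are IAO charges, at B3LYP-D3(BJ)/def2-SVP. For the two new bonds you read a bond order of 0.36 for N1-C4 at the transition state and a bond order of 0.28 for N3-C5. Among the bonds already in place, the same structure has a bond order of 2.43 for C5-C4, a bond order of 1.37 for N3-N6 and a bond order of 1.22 for N6-N1.

What do the charges on the alkyne carbons do? C4 shows a charge of -0.21 e on C4 at the reactant end of the path and a charge of -0.16 e on C4 at the transition state. C5 shows a charge of -0.07 e on C5 at the reactant end of the path and a charge of -0.05 e on C5 at the transition state. Between the two molecules, the saddle point has a net charge of 0.01 e on partner A at the transition state and a net charge of -0.01 e on partner B at the transition state.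

How far along are the new bonds, then? N1-C4 has made 35% of its change in bond order at the transition state, and N3-C5 has made 26% of its change in bond order. On average the two forming bonds stand at 30% of their change in bond order. The blind forecast that the transition state would be early holds: this is an early transition state.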